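The forecaster's first thought was of the ring in the drawing.

The step as drawn is `COc1ccc([C:9]2=[CH:6][C@H:8](C)[N:3]=[N:5][CH2:1]2)cc1>>COc1ccc([C:9](/[CH:6]=[CH:8]/C)=[CH2:1])cc1.[N:3]#[N:5]`. The step drawn here, read from left to right, is a retro-Diels-Alder loss of dinitrogen from a 3,6-dihydropyridazine to a diene.

The ring of the reactant holds six atoms, in the order C1, C9, C6, C8, N3, N5. C9 carries the para-methoxyphenyl group and C8 carries a methyl group, while C1 is a bare methylene. Two bonds break, C8-N3 and C1-N5, and the N5-N3 unit leaves as dinitrogen. C8-C6 and C9-C1 each rise to a double bond, N5-N3 rises to a triple bond, and C6-C9 drops to a single bond. The forecaster pictured six electrons moving around a closed loop.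

Where on the path should the saddle point lie? The forecaster reasoned that free dinitrogen and a new diene conjugated with the aryl group on C9 would make the step strongly exothermic. It reasoned that so strong a driving force should give a transition state resembling the reactant. The forecaster concluded that the transition state should be early.

How long should the two breaking bonds be there? The forecaster expected both to be stretched well past an ordinary single bond and still short of separation. It reasoned that the methyl group on C8 should help that carbon carry partial radical or cationic character as its bond to nitrogen loosens. The forecaster concluded that C8-N3 should be the longer bond and that C1-N5 should stay a little shorter.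

What should the step cost? The forecaster reasoned that the closed loop and the pull of the products should keep the barrier well below the price of breaking two sigma bonds outright.

Now the calculation, starting with the bond to the methyl-bearing carbon. The optimised path has a C8-N3 distance of 1.52 Å at the reactant end of the path and a C8-N3 distance of 1.90 Å at the transition state. The forecast of 2.20 Å for C8-N3 is 0.30 Å longer than the calculated value.

The other bond, at the methylene end, comes next. The same path has a C1-N5 distance of 1.50 Å at the reactant end of the path and a C1-N5 distance of 1.77 Å at the transition state. The forecast of 2.12 Å for C1-N5 is 0.35 Å longer than the calculated value. C1-N5 at the transition state, 1.77 Å, is shorter than C8-N3, 1.90 Å.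

What does the climb cost, and what does the whole step release? Energies are given in electronic energy at PBE0-D3(BJ)/def2-TZVP//B3LYP-D3(BJ)/def2-SVP in the gas phase, unless something else is named, and a barrier is counted from the reactant at its lowest located minimum. The step carries a -26.6 kcal/mol reaction energy in electronic energy between the separate, relaxed molecules of the two sides at PBE0-D3(BJ)/def2-TZVP//B3LYP-D3(BJ)/def2-SVP in the gas phase. Next comes the saddle point itself. With the saddle point and the minima on both sides kept as optimised at B3LYP-D3(BJ)/def2-SVP, the barrier in electronic energy above the reactant at its lowest located minimum in the gas phase comes to 9.5 kcal/mol at B3LYP-D3(BJ)/def2-SVP, 8.6 kcal/mol at B3LYP/6-31G(d), 7.9 kcal/mol at B3LYP-D3(BJ)/def2-TZVP, 12.2 kcal/mol at M06-2X/6-31G(d) and 12.0 kcal/mol at PBE0-D3(BJ)/def2-TZVP. The blind forecast of 31.0 kcal/mol for the barrier in electronic energy above the reactant at its lowest located minimum at PBE0-D3(BJ)/def2-TZVP//B3LYP-D3(BJ)/def2-SVP in the gas phase lies 19.0 kcal/mol over the calculated value.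

What does a continuum medium do to that climb? Going from the gas phase to the SMD (solvation model based on density) continuum model of acetonitrile at B3LYP-D3(BJ)/def2-SVP, in electronic energy, raises the barrier, counted from the reactant at its lowest located minimum, by 2.4 kcal/mol. The other medium comes next: going from the gas phase to the SMD (solvation model based on density) continuum model of toluene at B3LYP-D3(BJ)/def2-SVP, in electronic energy, raises the barrier, counted from the reactant at its lowest located minimum, by 1.3 kcal/mol.

How far have the bonds come at the saddle point? Bond orders are Wiberg bond orders in the IAO basis and charges are IAO charges, at B3LYP-D3(BJ)/def2-SVP. The breaking pair shows a bond order of 0.53 for C8-N3 at the transition state and a bond order of 0.63 for C1-N5. The carbon chain has a bond order of 1.30 for C8-C6, a bond order of 1.23 for C9-C1 and a bond order of 1.51 for C6-C9. The nitrogen pair stands at a bond order of 2.34 for N5-N3. C8-N3 has covered 43% of the way to its product bond order, and C1-N5 has covered 34% of the way to its product bond order. The two breaking bonds have made 38% of their change in bond order on average. The two breaking bonds carry a synchronicity of 0.89 at the transition state. The path has a single stage. The blind forecast that the transition state would be early holds: the transition state is early. PBE0-D3(BJ)/def2-TZVP puts this step's reaction energy too high: on the same geometries ωB97M-V/def2-TZVP gives -35.1 kcal/mol. ωB97M-V/def2-TZVP also gives this step a barrier of 12.9 kcal/mol, though there it is not clearly the better level.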